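Which bonds have to be made and broken in `CC(=O)c1cc[n:3][c:7]([N:5]=[N+:4]=[N-:1])c1>>CC(=O)c1cc[n:3]2[c:7](c1)[n:5][n:4][n:1]2`? The drawing answers part of this. Ring nitrogen N3 is bonded to C7, and C7 carries the chain N5, N4, N1. The end atom of that chain, N1, has to bond to N3, and N3-N1 is the one new bond. Nothing breaks outright. The computed bond orders also name two changes of order: C7-N5 goes up and N4-N1 goes down. The closure gives a ring of five atoms: N3, C7, N5, N4 and N1. The drawn reactant has a formal positive charge on N4 and a formal negative charge on N1, and the drawn product has neither. The acetyl group stands on the six-membered ring and is on no list of changing bonds.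

As drawn, from left to right, this step is an azide-tetrazole ring closure.

The saddle point and the minima on both sides were optimised at B3LYP-D3(BJ)/def2-SVP in the gas phase. Every other level here is a single point on those geometries. What has to be known? How high is the barrier, and how far does that number differ from level to level? Unless something else is named, an energy here is an electronic energy at B3LYP-D3(BJ)/def2-SVP in the gas phase, and a barrier is counted from the reactant at its lowest located minimum.

Start with the differences. What does the dispersion term do to the barrier? At B3LYP-D3(BJ)/def2-SVP, in electronic energy, the D3(BJ) dispersion term moves the barrier, counted from the reactant at its lowest located minimum, by 0.7 kcal/mol, which counts as about the same. What does a change of basis set alone do? Going from B3LYP-D3(BJ)/def2-SVP to B3LYP-D3(BJ)/6-31G(d)//B3LYP-D3(BJ)/def2-SVP, in electronic energy in the gas phase, lowers the barrier, counted from the reactant at its lowest located minimum, by 2.7 kcal/mol. And a change of functional and basis set at once? Going from B3LYP-D3(BJ)/def2-SVP to M06-2X/6-31G(d)//B3LYP-D3(BJ)/def2-SVP, in electronic energy in the gas phase, moves the barrier, counted from the reactant at its lowest located minimum, by 0.7 kcal/mol, which counts as about the same. One further level changes both again. Going from B3LYP-D3(BJ)/def2-SVP to ωB97X-D/6-311+G(d,p)//B3LYP-D3(BJ)/def2-SVP, in electronic energy in the gas phase, moves the barrier, counted from the reactant at its lowest located minimum, by 0.5 kcal/mol, which counts as about the same.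

Differences alone leave the height itself open, so a sceptic asks for the barriers, beginning with the geometry's own level and keeping the same sequence of levels. The barrier in electronic energy above the reactant at its lowest located minimum in the gas phase, always with the saddle point and the minima on both sides as optimised at B3LYP-D3(BJ)/def2-SVP, comes to 20.6 kcal/mol at B3LYP-D3(BJ)/def2-SVP, 21.2 kcal/mol at B3LYP/def2-SVP, 17.9 kcal/mol at B3LYP-D3(BJ)/6-31G(d), 21.2 kcal/mol at M06-2X/6-31G(d) and 21.1 kcal/mol at ωB97X-D/6-311+G(d,p).

One question remains: does the product lie above or below the reactant, and does the sign stay the same from level to level? The calculation starts with a 0.4 kcal/mol reaction energy in electronic energy between the separate, relaxed molecules of the two sides at B3LYP-D3(BJ)/def2-SVP in the gas phase. Beside it stand a 1.1 kcal/mol reaction energy in electronic energy between the separate, relaxed molecules of the two sides at B3LYP/def2-SVP//B3LYP-D3(BJ)/def2-SVP in the gas phase and a -3.0 kcal/mol reaction energy in electronic energy between the separate, relaxed molecules of the two sides at B3LYP-D3(BJ)/6-31G(d)//B3LYP-D3(BJ)/def2-SVP in the gas phase. The remaining two entries are a -5.8 kcal/mol reaction energy in electronic energy between the separate, relaxed molecules of the two sides at M06-2X/6-31G(d)//B3LYP-D3(BJ)/def2-SVP in the gas phase and a -3.9 kcal/mol reaction energy in electronic energy between the separate, relaxed molecules of the two sides at ωB97X-D/6-311+G(d,p)//B3LYP-D3(BJ)/def2-SVP in the gas phase.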